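`c1cc([C:5]([CH:9]=[C:1]=[O:3])=[O:2])ccn1.C[C:4]#[CH:6]>>C[c:4]1[c:1](=[O:3])[cH:9][c:5](-c2ccncc2)[o:2][cH:6]1`

`COc1cccc([C:5](=[O:2])[CH:9]=[C:1]=[O:3])c1.C[C:4]#[CH:6]>>COc1cccc(-[c:5]2[o:2][cH:6][c:4](C)[c:1](=[O:3])[cH:9]2)c1`

The pair shown is made of two reactions of a single class: each time, from left to right as drawn, a [4+2] cycloaddition of an alpha-oxoketene with an alkyne to a 4H-pyran-4-one.

Both reactions have the same alkyne on the left-hand side: C6 and C4 are joined by a triple bond, C6 bears a hydrogen and C4 a methyl group. The other reactant has the same open chain in both reactions. C5 is a carbonyl carbon, double-bonded to O2 and singly bonded to C9. C9 bears one hydrogen and is double-bonded to C1, which is in turn double-bonded to O3. The right-hand side of each reaction is a single molecule with a six-membered ring of O2, C5, C9, C1, C4 and C6. In the 4-pyridyl member and the 3-methoxyphenyl member alike, two new bonds form, O2-C6 and C1-C4, and no bond breaks as drawn. O2-C5 drops to a single bond, C9-C1 drops to a single bond, C5-C9 rises to a double bond, and C6-C4 drops from a triple bond to a double bond.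

The changed group stands on C5. In the 4-pyridyl member it is a pyridine ring, joined to C5 through the carbon para to its nitrogen. In the 3-methoxyphenyl member it is a benzene ring with a methoxy group meta to the carbon joined to C5. On the left-hand side the group sits on the carbonyl carbon C5, an atom whose bonds change, next to O2 and C9. On the right-hand side it sits on the ring atom C5, between O2 and C9.

A reaction energy is, for both members, the difference between the separate, relaxed molecules of the two sides, left-hand side subtracted from right-hand side; two reaction energies within 1.0 kcal/mol of each other are too close to call; otherwise the more negative one is named as the lower; only the level changes; the reaction energies stay electronic and in the gas phase; the same structures, those optimised at B3LYP-D3(BJ)/def2-SVP, are used at both levels.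

The 4-pyridyl member's reaction energy at B3LYP-D3(BJ)/def2-SVP amounts to -63.1 kcal/mol, the 3-methoxyphenyl member's to -62.0 kcal/mol: a difference of 1.1 kcal/mol, and the 4-pyridyl member lies lower.

At ωB97M-V/def2-TZVP the reaction energy of the 4-pyridyl member is -56.1 kcal/mol and that of the 3-methoxyphenyl member -55.0 kcal/mol; the two differ by 1.1 kcal/mol, with the 4-pyridyl member the lower.

The difference, the 3-methoxyphenyl member's reaction energy less the 4-pyridyl member's, is itself a reaction energy: that of a formal exchange, the 3-methoxyphenyl member's reaction run forwards and the 4-pyridyl member's run backwards.

The 4-pyridyl member's reaction energy shifts by +7.0 kcal/mol between B3LYP-D3(BJ)/def2-SVP and ωB97M-V/def2-TZVP; the 3-methoxyphenyl member's shifts by +7.0 kcal/mol: the difference stays at +1.1 kcal/mol, the same to the tenth.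

For 335 counted pairs from 231 reactions of the class, this change of level shifts a reaction energy by 6.0 kcal/mol and the difference within a pair by 0.6 kcal/mol, median sizes; in eight pairs out of ten the difference changes by at most 1.4 kcal/mol; 218 pairs can be ranked at B3LYP-D3(BJ)/def2-SVP, and at ωB97M-V/def2-TZVP the ranking is unchanged in 195, reversed in none and lost, as too close, in 23; this pair is one of the pairs counted for the class.

For one more pair from the class, the difference at B3LYP-D3(BJ)/def2-SVP serves as the estimate at ωB97M-V/def2-TZVP, to within 1.4 kcal/mol eight times out of ten; in 195 of the 218 ranked pairs the lower member stays the same; single reaction energies are shifted at least twice as much, 6.0 kcal/mol against 0.6 kcal/mol in the median; the 1.4 kcal/mol reflects how the differences scatter, not how accurate either level is.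

In this pair the difference is the same to the tenth at both settings, within the rule's 1.4 kcal/mol; and the 4-pyridyl member keeps the lower reaction energy from B3LYP-D3(BJ)/def2-SVP to ωB97M-V/def2-TZVP.

How often such an estimate holds was counted on some computed cases of the class; for further cases it may hold less often.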